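`Br[C:3]#[N+:8][O-:4].CC[C:9](C=O)=[CH2:7]`

The atoms at which bonding changes in this case close a ring of five at the transition state: C3, N8 and O4 from one partner, C7 and C9 from the other. The three-atom partner is `Br[C:3]#[N+:8][O-:4]`, a linear unit in which C3 carries bromine, N8 bears the formal positive charge and O4 the formal negative one. The two-atom partner is `CC[C:9](C=O)=[CH2:7]`, whose alkene runs from the unsubstituted methylene end C7 to C9, the carbon that holds both the ethyl group and the aldehyde group. The whole transformation is `Br[C:3]#[N+:8][O-:4].CC[C:9](C=O)=[CH2:7]>>CC[C@@:9]1(C=O)[O:4][N:8]=[C:3](Br)[CH2:7]1`.

Read from the drawn structures, the bookkeeping is short. C3-C7 forms and O4-C9 forms, so the product `CC[C@:9]1(C=O)[CH2:7][C:3](Br)=[N:8][O:4]1` contains a five-membered heterocycle. Within that heterocycle the triple bond C3-N8 drops to a double bond, and the alkene bond C7-C9 drops to a single bond. C9 becomes a stereocentre bearing four different groups, with ring oxygen among them.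

The drawings leave several things open. Where along the path does the transition state lie? How high is it? Do the two new bonds close together, or does one of them change before the other? These questions are taken up by walking the computed path from the reactant end to the product end, with attention fixed on the two contacts that become bonds.

Two conventions are needed for that walk. For the energies, the level is B3LYP-D3(BJ)/def2-SVP in the gas phase and the energies are given in electronic energy, unless something else is named; a barrier is counted from the complex of the two partners. For the degree of bonding, bond orders are Wiberg bond orders in the IAO basis.

The point to examine now is the crest of the profile, and what there is to look at are the two contacts that become bonds. At this point, 23% into the stretch of the path in which the bonds change, the electronic energy at B3LYP-D3(BJ)/def2-SVP in the gas phase stands at 7.9 kcal/mol above the complex of the two partners; C3-C7 is 2.25 Å long (bond order 0.26), O4-C9 is 2.52 Å long (0.13). As for its place on the path, the transition state comes at 23% of the stretch of the path in which the bonds change. The height of the crest is, in the calculation, a 7.9 kcal/mol barrier in electronic energy above the complex of the two partners at B3LYP-D3(BJ)/def2-SVP in the gas phase. A single-point evaluation on the same geometries returns an 11.9 kcal/mol barrier in electronic energy above the complex of the two partners at ωB97M-V/def2-TZVP//B3LYP-D3(BJ)/def2-SVP in the gas phase.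

What remains beyond the crest is the closure of the ring itself, and the thing to look at next is how the carbon-carbon contact and the oxygen-carbon contact each stand near the product end. There, 97% into the stretch of the path in which the bonds change, the electronic energy at B3LYP-D3(BJ)/def2-SVP in the gas phase stands at 35.6 kcal/mol below the complex of the two partners; C3-C7 is 1.53 Å long (bond order 0.99), O4-C9 is 1.63 Å long (0.79).

The lengths and bond orders at these two points are snapshots, and the question of sequence calls for the whole course of each bond. On that question the analysis of the path is explicit: along the path C3-C7 changes before O4-C9.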